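`F[C:9][F:2].CC[C:4]#[C:5]OC(F)(F)F`

Let me read the drawing. C4 carries an ethyl group. C5 carries a trifluoromethoxy group, bound through its oxygen. C4 and C5 share a triple bond, so each of them has one other neighbour. C9 has two fluorines, one of them F2, and no other neighbour. Here is the step: `F[C:9][F:2].CC[C:4]#[C:5]OC(F)(F)F>>CC[C:4]1=[C:5](OC(F)(F)F)[C@@:9]1(F)[F:2]`. The step drawn here, read from left to right, is an addition of a singlet carbene to an alkyne (a cyclopropene forms).

I count what must change. C9-C4 forms. C9-C5 forms. C4-C5 is drawn triple on the left and double on the right. The drawn molecule on the right has a ring of three atoms. The fluorines stay on C9 in the drawing, and the trifluoromethoxy group stays on C5.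

What would one expect from these structures? The forecaster thought the two fluorines would stabilise the carbene and make it sluggish. It reasoned that the oxygen on C5 would push electron density toward C4. An electrophilic carbene should then seek C4, so the forecaster expected C9-C4 to change before C9-C5. It concluded that both bonds would close in a single descent, with no intermediate. The forecaster expected an early transition state, since the addition should be strongly exothermic. It guessed a figure for the barrier from the stabilised carbene and the alkyne partner.

Now I need a scale for energies. What follows is electronic energy at B3LYP-D3(BJ)/def2-SVP in the gas phase wherever nothing else is named, with each barrier counted from the complex of the two partners. I need a scale for the bonds too. Bond orders are Wiberg bond orders in the IAO basis.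

I fix on C9-C4 and C9-C5. 25% into the stretch of the path in which the bonds change, the electronic energy at B3LYP-D3(BJ)/def2-SVP in the gas phase stands at 4.7 kcal/mol above the complex of the two partners; C9-C4 is 2.59 Å long (bond order 0.21), C9-C5 is 2.15 Å long (0.25).

Where does the transition state lie? The transition state lies at 28% of the stretch of the path in which the bonds change. Concerning its position, the blind forecast that the transition state would be early holds: the two forming bonds have made 26% of their change in bond order at the transition state, on average: by that measure (under 40% early, over 60% late) it is early; where it lies on the way, in per cent of the stretch, is another measure.

How high is that saddle? The better basis gives a barrier of 8.5 kcal/mol in electronic energy above the complex of the two partners at ωB97M-V/def2-TZVP//B3LYP-D3(BJ)/def2-SVP in the gas phase. The path itself carries a barrier of 4.8 kcal/mol in electronic energy above the complex of the two partners at B3LYP-D3(BJ)/def2-SVP in the gas phase. The blind forecast of 12.0 kcal/mol for the barrier in electronic energy above the complex of the two partners at B3LYP-D3(BJ)/def2-SVP in the gas phase came out 7.2 kcal/mol too high.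

As for the sequence of the two bonds, the blind forecast that C9-C4 would change before C9-C5 along the path has the numbers leaning against it: they put C9-C5 ahead, though not by enough on every measure for a firm call.

I take the profile next. The forecast that the path would run in one stage holds: the path runs in one stage.

I return to C9-C4 and C9-C5 once more. 97% into the stretch of the path in which the bonds change, the electronic energy at B3LYP-D3(BJ)/def2-SVP in the gas phase stands at 35.5 kcal/mol below the complex of the two partners; C9-C4 is 1.68 Å long (bond order 0.81), C9-C5 is 1.40 Å long (1.06). The point at 97% of that stretch is not the path's end: its energy stands 23.4 kcal/mol above the minimum at the product end of the path. The calculation gives a -58.9 kcal/mol reaction energy in electronic energy between the minima at the two ends of the path at B3LYP-D3(BJ)/def2-SVP in the gas phase.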